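`CCC(=O)[C:4]1=[C:8](OC)[CH2:5][C:9](=O)[O:1][CH2:7]1>>CCC(=O)[C:4]([C:8](OC)=[CH2:5])=[CH2:7].O=[C:9]=[O:1]`

`CCC[C:4]1=[C:8](OC)[CH2:5][C:9](=O)[O:1][CH2:7]1>>CCC[C:4]([C:8](OC)=[CH2:5])=[CH2:7].O=[C:9]=[O:1]`

Read from left to right, both reactions drawn here are of one class: each is a retro-hetero-Diels-Alder loss of carbon dioxide from a 3,6-dihydro-2-pyranone to a diene.

One group separates the two structures: C4 carries a propanoyl group in the propanoyl member and a propyl group in the propyl member. In the propanoyl member a ketone carbonyl carbon is bonded straight to C4; in the propyl member a saturated three-carbon chain takes its place. The rest of the two drawings is identical. Each reactant is a six-membered ring with one oxygen in it. Going round the ring from C4, there is C8, which bears a methoxy group and is double-bonded to C4; then the methylene C5, the carbonyl carbon C9, the ring oxygen O1, and the methylene C7, which joins back onto C4. In both members, C5-C9 breaks and C7-O1 breaks, and no bond forms between atoms that were apart. C5-C8 rises to a double bond, C4-C7 rises to a double bond, O1-C9 rises to a double bond, and C8-C4 drops to a single bond. The changed group stands on C4, which is no end of a breaking bond but is bonded to C7, which is one. C9 leaves with both its oxygens as carbon dioxide. The other product is an open-chain diene with methylene ends at C5 and C7, the methoxy group on C8 and the changed group on C4.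

The barriers are told in electronic energy, in the gas phase; a gap is called only where it is larger than 1.0 kcal/mol; both members' barriers are counted from the reactant at its lowest located minimum; each structure is the one optimised at B3LYP-D3(BJ)/def2-SVP, whatever the level of its energy.

At B3LYP-D3(BJ)/def2-SVP, the propanoyl member has a barrier of 34.1 kcal/mol and the propyl member one of 29.4 kcal/mol: the two lie 4.7 kcal/mol apart, and the propyl member has the lower barrier.

The propanoyl member comes to a barrier of 31.0 kcal/mol at B3LYP-D3(BJ)/def2-TZVP, the propyl member to one of 26.5 kcal/mol; the propyl member's is the lower by 4.5 kcal/mol.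

Going from B3LYP-D3(BJ)/def2-SVP to B3LYP-D3(BJ)/def2-TZVP, the barrier of the propanoyl member moves by -3.1 kcal/mol, that of the propyl member by -2.9 kcal/mol; with its sign, as the propyl member's barrier less the propanoyl member's, the gap reads -4.7 kcal/mol and then -4.5 kcal/mol: a move of 0.2 kcal/mol.

Taking the counted pairs of the class together, 387 pairs of 306 reactions, 3.0 kcal/mol is the median size of a barrier's move and 0.4 kcal/mol that of a gap's; eight of ten gaps move by 0.8 kcal/mol or less; the order that is called at B3LYP-D3(BJ)/def2-SVP, in 267 pairs, stands at B3LYP-D3(BJ)/def2-TZVP in 244, is turned round in none and is too close to call in 23; this pair is one of those counted.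

With a further pair of the class in view, the gap at B3LYP-D3(BJ)/def2-TZVP is usually found within 0.8 kcal/mol of the gap at B3LYP-D3(BJ)/def2-SVP; the barriers themselves move at least twice as far: 3.0 kcal/mol in the median against 0.4 kcal/mol; how true either level is lies outside these numbers.

This pair's gap moves by 0.2 kcal/mol, within the 0.8 kcal/mol that eight of ten keep; the order of the two holds, with the propyl member the lower at B3LYP-D3(BJ)/def2-SVP as at B3LYP-D3(BJ)/def2-TZVP.

How often such an estimate holds was counted on some computed cases of the class; for further cases it may hold less often.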